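The question is which bonds change in the step `FC(F)(F)[C:7](=[CH2:4])[N-:5][N+:1]#[C:6]C1CCCC1>>FC(F)(F)[C:7]1=[N:5][N:1]=[C:6](C2CCCC2)[CH2:4]1`, where its transition state lies and how high its barrier is.

C7 carries the trifluoromethyl group, is bonded to N5 and is double-bonded to the methylene carbon C4. C6 carries the cyclopentyl group and is triple-bonded to N1. N5 bears the formal negative charge and N1 the formal positive charge, and these two nitrogens are joined by a single bond. As drawn, from left to right, this step is a 1,5-electrocyclisation of an N-vinyl nitrile imine.

The one bond that forms is C6-C4, which joins the two ends of the chain. The product `FC(F)(F)[C:7]1=[N:5][N:1]=[C:6](C2CCCC2)[CH2:4]1` holds a five-membered ring. As drawn, N5-C7 rises to a double bond, C7-C4 drops to a single bond, and C6-N1 goes from triple to double. How far has the new bond come at the transition state, and how do the other bonds of the chain stand there?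

The optimised saddle point has C6-C4 measuring 2.38 Å at the transition state, against C6-C4 measuring 1.51 Å at the product end of the path. For the progress of the bonds, by bond order is meant the Wiberg bond order in the IAO basis, by charge the IAO charge, at B3LYP-D3(BJ)/def2-SVP. C6-C4 has made 26% of its change in bond order at the transition state. The structure has a C6-C4 bond order of 0.33, with an N5-C7 bond order of 1.36 and a C7-C4 bond order of 1.51. At N1, the two bonds show a C6-N1 bond order of 2.08 and an N5-N1 bond order of 1.30. Where between reactant and product does this point lie? This is an early transition state. Does the path pass through any intermediate stage on its way to the ring? The path has a single stage.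

Do the charges at the two ends of the new bond shift on the way to the saddle point? The calculation starts from C4 with a charge of -0.36 e at the reactant end of the path and C6 with a charge of 0.02 e. The corresponding values on reaching the saddle point are C4 with a charge of -0.38 e at the transition state and C6 with a charge of 0.10 e.

How high is the climb, and where does the step end? Unless the sentence names something else, read every energy as electronic energy at ωB97M-V/def2-TZVP on geometries from B3LYP-D3(BJ)/def2-SVP in the gas phase and every barrier as measured from the minimum at the reactant end of the path. The calculation gives a 17.0 kcal/mol barrier above the minimum at the reactant end of the path, in electronic energy at ωB97M-V/def2-TZVP//B3LYP-D3(BJ)/def2-SVP in the gas phase. The ring closure ends with a reaction energy that comes to -45.1 kcal/mol between the minima at the two ends of the path, in electronic energy at ωB97M-V/def2-TZVP//B3LYP-D3(BJ)/def2-SVP in the gas phase.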